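The bonds to be made and broken are the place to begin in `C[C@H](c1ccoc1)[CH:6]=[O+:3][BH-:7](C)C>>C[C@H](c1ccoc1)[CH2:6][O:3][B:7](C)C`: H7-C6 forms and B7-H7 breaks. As drawn, from left to right, this step is a hydride shift from boron to carbon in the Lewis adduct of a borane and a carbonyl compound. The left side is one molecule, a propanal carrying a furan ring on the carbon next to C6, with its carbonyl oxygen O3 bound to a dimethylboron unit at B7. That boron also carries H7 and a formal negative charge. O3 bears the matching formal positive charge, and C6-O3 is drawn as a double bond. C6 holds one hydrogen on this side. B7 and C6 are both bonded to O3, and H7 changes partner across that oxygen. The right side is also one molecule, uncharged as drawn: an alkoxyborane in which the former aldehyde carbon C6 is a methylene end, bearing the former H7 beside its original hydrogen. C6-O3 drops to a single bond. Both formal charges are gone. The carbon next to C6 is a stereocentre. The furan ring, five atoms with one oxygen, is attached to that stereocentre through a ring carbon that is not adjacent to the ring oxygen. Geometries, harmonic frequencies and energies are all computed at B3LYP-D3(BJ)/def2-SVP in the gas phase; the class is one in which one molecule becomes another; both reaction energies are taken between the reactant and the product, each at its lowest located minimum, the reactant side's energy being taken off the product side's; each species counts as an ideal gas at 1 atm, 298.15 K. This step's reaction energy: -46.3 kcal/mol in electronic energy, -43.3 kcal/mol in free energy; the correction is +3.0 kcal/mol. By itself the entropy term is +0.8 kcal/mol: no molecule is gained or lost, so little free motion is traded for vibration or back; the remaining +2.2 kcal/mol of the correction comes from zero-point energy and thermal enthalpy. Over 14,077 computed steps of every class in which one molecule becomes another (up to 26 non-hydrogen atoms), 0.0 kcal/mol is the median correction, and from -1.7 kcal/mol to +2.8 kcal/mol lie four in five; without a class to go by, the estimate is the electronic reaction energy itself, give or take 2.8 kcal/mol. Within the class, over 253 counted steps, the correction has its median at +2.8 kcal/mol; +1.7 kcal/mol to +3.7 kcal/mol holds four of five; the step told here stands inside that range. The class's rule gives a further step's reaction energy in free energy as its electronic reaction energy plus 2.8 kcal/mol, give or take 1.1 kcal/mol, that range's farthest reach from its median; the margins told here describe the correction's spread, not the reaction energy's accuracy. Worked on this step, the rule by the count of molecules keeps -46.3 kcal/mol; computed: -43.3 kcal/mol; 3.0 kcal/mol apart, outside the count's margin of 2.8 kcal/mol. By the class's rule the estimate is -46.3 kcal/mol plus 2.8 kcal/mol, or -43.5 kcal/mol: a gap of 0.2 kcal/mol to the computed -43.3 kcal/mol, inside that rule's margin of 1.1 kcal/mol; of the two the class's rule lands nearer.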